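`Fc1cccc([C@:8]23O[C@H:4]([CH:9]=[CH:7]2)[C:2](C(F)(F)F)=[C:3]3C(F)(F)F)c1>>Fc1cccc(-[c:8]2o[cH:4][c:2](C(F)(F)F)[c:3]2C(F)(F)F)c1.[CH:7]#[CH:9]`

`Fc1ccccc1[C@:8]12O[C@H:4]([CH:9]=[CH:7]1)[C:2](C(F)(F)F)=[C:3]2C(F)(F)F>>Fc1ccccc1-[c:8]1o[cH:4][c:2](C(F)(F)F)[c:3]1C(F)(F)F.[CH:7]#[CH:9]`

The pair shown is made of two reactions of a single class: from left to right as drawn, a retro-Diels-Alder loss of an alkyne from a 7-oxanorbornadiene to a furan each time.

The one change between the two structures is the place of the fluorine on the phenyl ring: in the 3-fluorophenyl member one ring carbon lies between the fluorine-bearing carbon and the carbon bonded to C8, and in the 2-fluorophenyl member those two carbons are neighbours. On the left-hand side of each reaction stands a single bicyclic molecule. Its bridgehead atoms are C8, which carries the phenyl ring, and C4, which carries a hydrogen. Three bridges join them: one oxygen atom, the pair C7 and C9, and the pair C3 and C2, each of these two carbons bearing a trifluoromethyl group. On the right-hand side stand two molecules: a furan whose five-membered ring holds the oxygen, C8, C3, C2 and C4, and ethyne, made of C7 and C9. The bond changes are the same in both members. C8-C7 and C4-C9 break, and the right-hand side holds no new connection between atoms. In the drawn furan, C8-C3 and C2-C4 are double bonds, single on the left-hand side, and C3-C2, double on the left-hand side, drops to a single bond. C9-C7, double on the left-hand side, is triple on the right-hand side. On both sides the phenyl ring stands on C8, an atom whose bonds change, and the fluorine sits further off, on that phenyl ring.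

Only the level changes; the reaction energies stay electronic and in the gas phase; at neither level is a structure relaxed again: reactants and products stand as optimised at B3LYP-D3(BJ)/def2-SVP; lower means further towards the negative; at 1.0 kcal/mol or less apart, two reaction energies are too close to call; one definition serves both members: right-hand side less left-hand side, taken between the separate, relaxed molecules of the two sides.

For the reaction energy at B3LYP/def2-SVP the calculation returns 4.8 kcal/mol for the 3-fluorophenyl member and 6.0 kcal/mol for the 2-fluorophenyl member, so that the 3-fluorophenyl member lies 1.2 kcal/mol lower.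

Taken at B3LYP-D3(BJ)/def2-SVP, the reaction energy is 12.1 kcal/mol in the 3-fluorophenyl member's case and 13.4 kcal/mol in the 2-fluorophenyl member's; the two differ by 1.3 kcal/mol, with the 3-fluorophenyl member the lower.

The difference, the 2-fluorophenyl member's reaction energy less the 3-fluorophenyl member's, is itself a reaction energy: that of a formal exchange, the 2-fluorophenyl member's reaction run forwards and the 3-fluorophenyl member's run backwards.

Putting B3LYP-D3(BJ)/def2-SVP in place of B3LYP/def2-SVP shifts the 3-fluorophenyl member's reaction energy by +7.3 kcal/mol and the 2-fluorophenyl member's by +7.4 kcal/mol; the difference reads +1.2 kcal/mol at B3LYP/def2-SVP and +1.3 kcal/mol at B3LYP-D3(BJ)/def2-SVP and so changes by 0.1 kcal/mol.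

For this class the count runs over 202 pairs, which draw on 157 reactions: the median sizes are 7.0 kcal/mol for the shift of a reaction energy and 0.3 kcal/mol for the change of a difference; in eight pairs out of ten the change stays at 0.9 kcal/mol or less; for the 103 pairs that can be ranked at B3LYP/def2-SVP, the ranking at B3LYP-D3(BJ)/def2-SVP is the same in 98, reversed in none and too close to call in 5; this pair is part of that count.

If a further pair from the class is to be judged, the difference at B3LYP/def2-SVP serves as the estimate at B3LYP-D3(BJ)/def2-SVP, to within 0.9 kcal/mol eight times out of ten; the lower member stays the lower in 98 of 103 pairs that can be ranked; single reaction energies are shifted at least twice as much, 7.0 kcal/mol against 0.3 kcal/mol in the median; what is measured is the change of level, not the error of either level.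

The rule, applied to this pair, misses by 0.1 kcal/mol, within the 0.9 kcal/mol allowed; at B3LYP/def2-SVP as at B3LYP-D3(BJ)/def2-SVP, the lower reaction energy belongs to the 3-fluorophenyl member.

How often such an estimate holds was counted on some computed cases of the class; for further cases it may hold less often.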